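`CCOC(=O)[C:4]1([Se@:2](C)=[O:5])CC[CH2:8]1`

You begin with the ring of five atoms in which the bonds change at the saddle point: C4, C8, H8, O5 and Se2. Those labels belong to this reaction: `CCOC(=O)[C:4]1([Se@:2](C)=[O:5])CC[CH2:8]1>>CCOC(=O)[C:4]1=[CH:8]CC1.C[Se:2][OH:5]`. The step drawn here, read from left to right, is a selenoxide syn elimination. What is the reactant? It is a ring of four carbons, and C4 in that ring carries two substituents: an ethyl ester group and the selenium atom Se2. Se2 in turn bears a methyl group and the oxygen O5, drawn double-bonded to it. The neighbouring ring atom C8 is a methylene carbon, and one of its hydrogens is named H8. Which bonds change? O5 takes up H8: the H8-O5 bond forms and the H8-C8 bond breaks. The C4-Se2 bond breaks in the same step. C8-C4 rises to a double bond and Se2-O5 drops to a single bond. At the saddle point the ester carbonyl is s-cis: its oxygen stands on the same side of its bond to C4 as the forming double bond C8-C4. What do you get? Two molecules: a cyclobutene whose new double bond carries the ester on C4 and one hydrogen on C8, and a small molecule in which Se2 bears the methyl group and a hydroxyl group made of O5 and the former H8. The class here is one where one molecule passes through the saddle point; the barriers stand above the reactant at its lowest located minimum, and B3LYP-D3(BJ)/def2-SVP supplied energies, geometries and harmonic frequencies, for an ideal gas at 298.15 K and 1 atm. To reach a free energy of activation the electronic barrier is corrected for zero-point energy, for thermal enthalpy and, through minus the temperature times its change, for entropy. This step's barrier is 17.4 kcal/mol in electronic energy and 14.6 kcal/mol in free energy: a correction of -2.8 kcal/mol. Over 158 counted steps of the class: a median correction of -3.6 kcal/mol, -4.4 kcal/mol to -2.9 kcal/mol for four in five; this step's correction lies over that range. With only the electronic barrier of a further step in hand: take off 3.6 kcal/mol, keep 0.8 kcal/mol as margin; at least four of five counted steps lay inside. The rule's answer for this step is 13.8 kcal/mol, the calculated barrier 14.6 kcal/mol; they part by 0.8 kcal/mol: inside the margin; the margin is the greater distance from the median to an end of the range, so a step past the end nearer the median may still fall inside it. This step's electronic barrier is better taken from ωB97M-V/def2-TZVP, which on the same geometries gives 27.1 kcal/mol.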